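What sits at the reacting atoms of `COC(=O)C[N+:2](=[CH2:3])[O-:9].COC[C:6]#[CH:4]>>COC[C:6]1=[CH:4][CH2:3][N:2](CC(=O)OC)[O:9]1`? As drawn, from left to right, this step is a 1,3-dipolar cycloaddition of a nitrone to an alkyne.

Which groups stand on the reacting atoms of the nitrone? In `[CH2:3]=[N+:2]([O-:9])CC(=O)OC`, N2 carries a formal positive charge and O9 a formal negative charge. N2 is double-bonded to C3, a methylene end with two hydrogens and no substituent. The remaining substituent on N2 is a methylene carbon joined to a methyl ester group, and this arm stands outside the reacting atoms.

And on the alkyne? In `[CH:4]#[C:6]COC`, the triple bond joins C4 and C6. C4 is the terminal carbon and bears one hydrogen. C6 is the internal carbon and bears a methoxymethyl group.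

Which atom of one molecule bonds to which atom of the other? The nitrone offers C3 and O9 as its two ends, and the alkyne offers C4 and C6. C3 pairs with the terminal C4, and O9 pairs with the substituted C6. Two bonds form: C3-C4, a new carbon-carbon bond, and O9-C6, a new carbon-oxygen bond.

What becomes of the multiple bonds already present? C3-N2 drops to a single bond, and C4-C6 drops from a triple to a double bond. The formal charges on N2 and O9 are gone in the product.

What is new in `COC[C:6]1=[CH:4][CH2:3][N:2](CC(=O)OC)[O:9]1`? A five-membered ring of N2, C3, C4, C6 and O9 now stands, with its double bond between C4 and C6. C3 is a ring methylene, C4 keeps its hydrogen, C6 bears O9 and the methoxymethyl group, and N2 bears the ester arm.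

On geometries from B3LYP-D3(BJ)/def2-SVP throughout: electronic energies in the gas phase, with barriers from the complex of the two partners. From the separated molecules this step's barrier at B3LYP-D3(BJ)/def2-SVP reads 1.6 kcal/mol; they first bind to a complex 10.2 kcal/mol below them, and from that complex the barriers here are counted. The depth of the complex is no sharp number here: in a double-zeta basis close partners borrow each other's basis functions, and that lowers both the complex and the transition state by a few kcal/mol against the separated molecules.

+3.0 kcal/mol: by so much this step's barrier moves from B3LYP-D3(BJ)/def2-SVP, 11.8 kcal/mol, to ωB97M-V/def2-TZVP, 14.8 kcal/mol. In its class, 230 steps computed alike, the same change comes to +2.4 kcal/mol in the median and to between +0.8 kcal/mol and +3.4 kcal/mol in eight of ten: this step lies inside that span. For a next step of this class computed alike: add the class's median to the barrier at B3LYP-D3(BJ)/def2-SVP and allow for 1.6 kcal/mol: in eight of ten or more of these steps the sum lay that near the barrier at ωB97M-V/def2-TZVP. This step's own sum, 14.2 kcal/mol, misses its barrier at ωB97M-V/def2-TZVP by 0.6 kcal/mol: within the allowance; taken as it is, the barrier at B3LYP-D3(BJ)/def2-SVP misses that at ωB97M-V/def2-TZVP by 3.0 kcal/mol; this step is itself among the 230 steps counted.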